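The bonds to be made and broken can all be read by their labels from `C=C(C)/[CH:6]=[CH:1]/[CH:3]=[CH:8]\[CH:7]=[CH2:5]>>C=C(C)[C@H:6]1[CH2:5][CH:7]=[CH:8][CH:3]=[CH:1]1`. As drawn, from left to right, this step is a 6 pi electrocyclic ring closure. No sigma bond breaks in this step: the one new bond is C5-C6, which forms between the two ends of the six-carbon chain. The reactant is an open-chain tetraene. Its three reacting double bonds are C1-C6, C8-C3 and C5-C7, and the single bonds C3-C1 and C7-C8 join them. C5 is a bare methylene end, with two hydrogens and C7 as its neighbours. C6 stands at the other end of the chain and carries one hydrogen and an isopropenyl group. The double bond and the methyl of that group stay as drawn on both sides of the reaction. The middle double bond, C8-C3, is drawn cis, with C1 and C7 on the same side of it. C1-C6 is drawn trans, with the isopropenyl group and C3 on opposite sides. C1, C3, C7 and C8 carry one hydrogen each and no other substituent, and the whole molecule is an uncharged hydrocarbon. In the same step that closes the chain, C1-C6 drops to a single bond, and C5-C7 drops to a single bond at the other end. C8-C3 in the middle drops to a single bond too. C3-C1 rises to a double bond, and C7-C8 rises to a double bond. The product, `C=C(C)[C@@H:6]1[CH:1]=[CH:3][CH:8]=[CH:7][CH2:5]1`, has a new six-membered ring with two double bonds in it. C5 is now a ring methylene, and C6 is now a ring carbon bearing one hydrogen and the isopropenyl group, a stereocentre as drawn. Barriers from the reactant at its lowest located minimum, in electronic energy, in the gas phase, on geometries optimised at B3LYP-D3(BJ)/def2-SVP. 30.6 kcal/mol at B3LYP-D3(BJ)/def2-SVP, 31.2 kcal/mol at B3LYP-D3(BJ)/def2-TZVP: this step's barrier moves by +0.6 kcal/mol between the two. The class's own record, 171 steps computed alike: a median move of +0.6 kcal/mol, eight of ten from +0.1 kcal/mol to +1.0 kcal/mol: this step lies inside that span. For a next step of this class computed alike: add the class's median to the barrier at B3LYP-D3(BJ)/def2-SVP and allow for 0.5 kcal/mol: so near the sum came to the barrier at B3LYP-D3(BJ)/def2-TZVP in eight of ten or more of these steps. For this step the sum is 31.2 kcal/mol and the barrier at B3LYP-D3(BJ)/def2-TZVP 31.2 kcal/mol: 0.0 kcal/mol apart, within the allowance.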